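`N#Cc1ccc([C:6]2=[C:2](C(F)(F)F)[CH2:5][S:8](=O)(=O)[CH2:9]2)cc1`

In this case the substituents stand on the two alkene carbons of the ring. C2 bears the trifluoromethyl group, and C6 bears an aryl ring with a cyano group at its far position. Next to these, C5 and C9 are methylene carbons, and each is bonded to S8, the sulfur atom that carries two oxygen atoms. The drawn ring has five members. It runs from S8 through C5, C2, C6 and C9 back to S8, and its one double bond joins C2 and C6. Neither substituent stands on C5 or C9, the carbons that hold the bonds to sulfur.

The step as drawn is `N#Cc1ccc([C:6]2=[C:2](C(F)(F)F)[CH2:5][S:8](=O)(=O)[CH2:9]2)cc1>>N#Cc1ccc([C:6]([C:2](C(F)(F)F)=[CH2:5])=[CH2:9])cc1.O=[S:8]=O`. As drawn, from left to right, this step is a cheletropic loss of sulfur dioxide from a 3-sulfolene to a diene.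

The right side shows two molecules where the left shows one. C5-S8 and C9-S8 break, and sulfur dioxide leaves. C5-C2 and C6-C9 each rise to a double bond, and C2-C6 drops to a single bond. The aryl group and the trifluoromethyl group therefore end up on the two inner carbons of the diene, while C5 and C9 become its methylene ends. The cyano group and the fluorine atoms appear unchanged on the right side.

What might one expect from these structures alone? The forecaster reasoned that both carbon-sulfur bonds would let go in one concerted event. It expected a single transition state and no intermediate. The forecaster mistakenly thought that the aryl group could spread developing charge or radical character from the C9 end through C6; in fact C6 is the middle carbon of that allyl unit, so such character spreads to C2 and not into the aryl group. It reasoned that the trifluoromethyl group would draw density inward and offer C5 no such delocalization. The forecaster inferred that C9-S8 would let go first, and that the difference would be mild. The forecaster thought that the aryl and trifluoromethyl groups would twist the product diene and offset part of the energy gained. That should keep the transition state central, with the bond changes midway. The forecaster argued that neither group stood on a carbon whose bond broke, so the substituents should neither strongly weaken nor strengthen those bonds. It judged that the barrier should then be set by the ring type, with no large push from either group.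

The path can now be followed in the calculation, and two conventions apply to everything that comes next. Unless something else is named, an energy here is an electronic energy at B3LYP-D3(BJ)/def2-SVP in the gas phase, and a barrier is counted from the minimum at the reactant end of the path. Bond orders are Wiberg bond orders in the IAO basis and charges are IAO charges.

How many stages does the calculated path have? The blind forecast that the path would run in one stage holds: along the path the bonds change in one stage.

Where does the saddle point stand within that stretch? The transition state lies at 50% of the stretch of the path in which the bonds change. The blind forecast that the transition state would be central holds: judged by how far the bond changes have come, the transition state is central.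

The structure to examine is that saddle point, and in it the two bonds that join S8 to the methylene carbons. In the calculation, 50% into the stretch of the path in which the bonds change, the electronic energy at B3LYP-D3(BJ)/def2-SVP in the gas phase stands at 19.5 kcal/mol above the minimum at the reactant end of the path; C5-S8 is 2.43 Å long (bond order 0.29), C9-S8 is 2.20 Å long (0.41).

How high is the climb to this structure? The calculation gives a 19.5 kcal/mol barrier in electronic energy above the minimum at the reactant end of the path at B3LYP-D3(BJ)/def2-SVP in the gas phase. Beside it stands a 33.5 kcal/mol barrier in electronic energy above the minimum at the reactant end of the path at ωB97M-V/def2-TZVP//B3LYP-D3(BJ)/def2-SVP in the gas phase. As for the height of the step, the blind forecast of 33.0 kcal/mol for the barrier in electronic energy above the minimum at the reactant end of the path at B3LYP-D3(BJ)/def2-SVP in the gas phase came out 13.5 kcal/mol too high.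

Do the two bonds to sulfur change together or one after the other? C5-S8 is half changed at 43% of the stretch of the path in which the bonds change, and C9-S8 is half changed at 52% of that stretch. The blind forecast that C9-S8 would change before C5-S8 along the path has the numbers leaning against it: they put C5-S8 ahead, though not by enough on every measure for a firm call.

The next place to inspect lies close to the far edge of that stretch, where the same two bonds to sulfur come into view again. At this point, 98% into the stretch of the path in which the bonds change, the electronic energy at B3LYP-D3(BJ)/def2-SVP in the gas phase stands at 8.3 kcal/mol above the minimum at the reactant end of the path; C5-S8 is 2.93 Å long (bond order 0.04), C9-S8 is 2.77 Å long (0.07).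

The point at 98% of that stretch is not the path's end: its energy stands 8.5 kcal/mol above the minimum at the product end of the path. The step has a reaction energy in electronic energy between the minima at the two ends of the path at B3LYP-D3(BJ)/def2-SVP in the gas phase that comes to -0.2 kcal/mol. A basis as small as def2-SVP describes oxidised sulfur poorly. This step's reaction energy is better taken from ωB97M-V/def2-TZVP, which on the same geometries gives +11.3 kcal/mol. In electronic energy the step is therefore uphill, not downhill.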